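`N[C:1](O)=[O:9].C=[C:4]=[C:3](C)C`

Let us start with the bonds. C4-C1 forms and C3-O9 forms, and these are the two new bonds. The partners are `N[C:1](O)=[O:9]` and `C=[C:4]=[C:3](C)C`. In the first, C1 carries an amino group, a hydroxyl group and the doubly bonded O9. In the second, C4 is the central carbon of the cumulated system, and C3 is the end that bears two methyl groups. C3-C4 drops to a single bond, and C1-O9 drops to a single bond. The other double bond at C4, the one to the methylene end, stays as drawn. What we get is `C=[C:4]1[C:1](N)(O)[O:9][C:3]1(C)C`, in which C1 keeps its amino and hydroxyl groups.

At the saddle point the reacting atoms C1, O9, C3 and C4 form a ring of four atoms.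

Now we need an energy, and a convention for it: barriers are counted from the separated molecules; unless something else is named they are given in electronic energy, in the gas phase, at B3LYP-D3(BJ)/def2-SVP.

How high is the barrier at the level that gave us the geometries? We find a barrier in electronic energy above the separated molecules at B3LYP-D3(BJ)/def2-SVP in the gas phase that comes to 54.0 kcal/mol.

What happens to that number when we leave the structures alone and change only the level? We take the nearest relative by name as our next stop. This single point yields a barrier in electronic energy above the separated molecules at B3LYP/def2-SVP//B3LYP-D3(BJ)/def2-SVP in the gas phase that comes to 61.4 kcal/mol. Between these two names, at B3LYP-D3(BJ)/def2-SVP, in electronic energy, the D3(BJ) dispersion term lowers the barrier, counted from the separated molecules, by 7.4 kcal/mol.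

Then we move on to the remaining level, which has another functional and another basis set. There the calculation arrives at a barrier in electronic energy above the separated molecules at ωB97M-V/def2-TZVP//B3LYP-D3(BJ)/def2-SVP in the gas phase that comes to 57.1 kcal/mol. Set against the geometry's own level, going from B3LYP-D3(BJ)/def2-SVP to ωB97M-V/def2-TZVP//B3LYP-D3(BJ)/def2-SVP, in electronic energy in the gas phase, raises the barrier, counted from the separated molecules, by 3.1 kcal/mol.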